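Let us start with what we have on the board. We have `C=C[N:2]=[N+:8]=[N-:7]`, our azide: N2 carries the vinyl group, N8 stands in the middle and N7 is the terminal nitrogen. Beside it we draw `[CH2:4]=[C:3](C)CC`, an alkene with two different ends: C4 is a methylene end, and C3 carries a methyl group and an ethyl group.

What can these two molecules do? We join them at both ends and get a five-membered ring, with N8 still between N2 and N7. The ends can be paired in two ways. On the substituted carbon at terminal nitrogen path, N2-C4 forms and N7-C3 forms, and we arrive at `C=C[N:2]1[CH2:4][C@@:3](C)(CC)[N:7]=[N:8]1`. On the substituted carbon at substituted nitrogen path, N2-C3 forms and N7-C4 forms, and we arrive at `C=C[N:2]1[N:8]=[N:7][CH2:4][C@:3]1(C)CC`. On both paths C3-C4 drops to a single bond, and so does N2-N8.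

Which pairing should come with the lower barrier? One would expect the alkene's filled orbital meeting the azide's empty orbital to be the interaction that matters. The forecaster reasoned that the filled orbital would weigh more on C4 and, mistakenly, that the empty orbital would be concentrated on N2; in an azide it weighs more on the terminal nitrogen, here N7. The forecaster thought that C4 would also be the end free to approach. On the forecaster's premises, the strongest early contact should then be C4 to N2. The forecaster argued that N2 to C3 would pair the small-coefficient ends and would be the more encumbered contact. The forecaster expected that the substituted carbon at terminal nitrogen path would have the lower barrier, and that a clear gap would separate it from the other.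

Barriers are counted from the separated molecules; unless something else is named they are given in electronic energy, in the gas phase, at ωB97M-V/def2-TZVP//B3LYP-D3(BJ)/def2-SVP. On the order of the two paths, the blind forecast that the substituted carbon at terminal nitrogen path would have the lower barrier does not hold: the barrier in electronic energy above the separated molecules at ωB97M-V/def2-TZVP//B3LYP-D3(BJ)/def2-SVP in the gas phase on the substituted carbon at substituted nitrogen path, 20.6 kcal/mol, is lower than that on the substituted carbon at terminal nitrogen path, 22.0 kcal/mol. The blind forecast of 2.0 kcal/mol for the gap by which the substituted carbon at terminal nitrogen path would lie below the other, both barriers taken in electronic energy above the separated molecules at ωB97M-V/def2-TZVP//B3LYP-D3(BJ)/def2-SVP in the gas phase, came out 3.4 kcal/mol too large. The substituted carbon at substituted nitrogen path is favoured over the substituted carbon at terminal nitrogen path, of the paths computed. Counted as a gap, the barrier in electronic energy above the separated molecules at ωB97M-V/def2-TZVP//B3LYP-D3(BJ)/def2-SVP in the gas phase of the substituted carbon at terminal nitrogen path lies 1.4 kcal/mol above that of the substituted carbon at substituted nitrogen path.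

Now we walk each path to its transition state, where the reacting atoms form a ring of five atoms. To follow the bonds we need one convention: bond orders are Wiberg bond orders in the IAO basis, at B3LYP-D3(BJ)/def2-SVP. The transition state is early in both paths.

Take the substituted carbon at terminal nitrogen path. N2-C4 at the transition state of the substituted carbon at terminal nitrogen path, 2.17 Å, and N7-C3, 2.15 Å, are about the same. In bond order, N2-C4 has made 32% of its change in bond order at the transition state of the substituted carbon at terminal nitrogen path, and N7-C3 has made 35% of its change in bond order.

Now the other pairing. N2-C3 at the transition state of the substituted carbon at substituted nitrogen path, 2.23 Å, is longer than N7-C4, 2.10 Å. Here N2-C3 has made 29% of its change in bond order at the transition state of the substituted carbon at substituted nitrogen path, and N7-C4 has made 39% of its change in bond order.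

And what about the two rings at the end of the paths? The reaction energy in electronic energy between the separate, relaxed molecules of the two sides at ωB97M-V/def2-TZVP//B3LYP-D3(BJ)/def2-SVP in the gas phase on the substituted carbon at substituted nitrogen path, -32.5 kcal/mol, is higher than that on the substituted carbon at terminal nitrogen path, -35.0 kcal/mol. A second pair of barriers stands beside the ones we began with: the barrier in electronic energy above the separated molecules at B3LYP-D3(BJ)/def2-SVP in the gas phase on the substituted carbon at substituted nitrogen path, 13.6 kcal/mol, is lower than that on the substituted carbon at terminal nitrogen path, 15.1 kcal/mol.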